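How high is the barrier of this step, and how far does that number differ from level to level?

Let us begin with the structures. The step as drawn is `Clc1ccc([B:4](c2ccc(Cl)cc2)[CH2:8][C:1]#[N:6])cc1>>Clc1ccc([B:4](c2ccc(Cl)cc2)[N:6]=[C:1]=[CH2:8])cc1`. On the left, boron B4 carries two chlorophenyl rings and a methylene carbon, C8. That methylene carbon is bonded to C1, the carbon of the cyano group, and N6 is the nitrogen at the end of that group. On the right, both chlorophenyl rings are still on B4, and the third substituent is now attached through nitrogen: B4-N6 forms and B4-C8 breaks. C8-C1 is drawn single on the left and double on the right. C1-N6 is drawn triple on the left and double on the right, and C8 has become a methylene end. As drawn, from left to right, this step is a 1,3 shift of boron from carbon to nitrogen in alpha-boryl nitriles.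

The saddle point of this step and the minima on both sides were optimised at B3LYP-D3(BJ)/def2-SVP, and every other level here is a single point on those geometries. That leaves two open questions. How high is the saddle point above the reactant, and what does each single point give for it?

Unless something else is named, barriers are counted from the reactant at its lowest located minimum and given in electronic energy, in the gas phase, at B3LYP-D3(BJ)/def2-SVP. On the optimised structures, the calculation finds a barrier of 28.7 kcal/mol above the reactant at its lowest located minimum, in electronic energy at B3LYP-D3(BJ)/def2-SVP in the gas phase. A single point with a new functional gives a barrier of 24.7 kcal/mol above the reactant at its lowest located minimum, in electronic energy at M06-2X/6-31G(d)//B3LYP-D3(BJ)/def2-SVP in the gas phase. Keeping that functional and changing the basis set brings a barrier of 25.8 kcal/mol above the reactant at its lowest located minimum, in electronic energy at M06-2X/def2-TZVP//B3LYP-D3(BJ)/def2-SVP in the gas phase. With that basis set kept and another functional in place, the step has a barrier of 29.0 kcal/mol above the reactant at its lowest located minimum, in electronic energy at ωB97X-D/def2-TZVP//B3LYP-D3(BJ)/def2-SVP in the gas phase.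

Now the other end of the path: where does the product stand against the reactant? The optimised minima have a -7.4 kcal/mol reaction energy between the reactant and the product, each at its lowest located minimum, in electronic energy at B3LYP-D3(BJ)/def2-SVP in the gas phase. The first single point brings a -1.7 kcal/mol reaction energy between the reactant and the product, each at its lowest located minimum, in electronic energy at M06-2X/6-31G(d)//B3LYP-D3(BJ)/def2-SVP in the gas phase. The second brings a -3.0 kcal/mol reaction energy between the reactant and the product, each at its lowest located minimum, in electronic energy at M06-2X/def2-TZVP//B3LYP-D3(BJ)/def2-SVP in the gas phase. The third brings a -1.6 kcal/mol reaction energy between the reactant and the product, each at its lowest located minimum, in electronic energy at ωB97X-D/def2-TZVP//B3LYP-D3(BJ)/def2-SVP in the gas phase.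

Back to the saddle point, with each barrier set against the one from the level of the geometries, in the same order. For the first single point, in electronic energy in the gas phase, the change from B3LYP-D3(BJ)/def2-SVP to M06-2X/6-31G(d)//B3LYP-D3(BJ)/def2-SVP lowers the barrier, counted from the reactant at its lowest located minimum, by 4.0 kcal/mol. Then comes the change of basis set: in electronic energy in the gas phase, the change from B3LYP-D3(BJ)/def2-SVP to M06-2X/def2-TZVP//B3LYP-D3(BJ)/def2-SVP lowers the barrier, counted from the reactant at its lowest located minimum, by 2.9 kcal/mol. For the remaining functional, in electronic energy in the gas phase, the change from B3LYP-D3(BJ)/def2-SVP to ωB97X-D/def2-TZVP//B3LYP-D3(BJ)/def2-SVP moves the barrier, counted from the reactant at its lowest located minimum, by 0.3 kcal/mol: the two values count as about the same.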